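Exam question: where on the path does the saddle point of the step `C[C:6]#[N+:3][N-:2]/[C:5](C)=[N:7]/c1ccccc1>>C[c:6]1[n:3][n:2][c:5](C)[n:7]1-c1ccccc1` lie, and how high is it?

As drawn, from left to right, this step is a ring closure of an N-imidoyl nitrile imine to a 4H-1,2,4-triazole.

Start with the connectivity of the reactant. C6 carries a methyl group and is triple-bonded to N3, which bears a formal positive charge. N3 is bonded to N2, which bears a formal negative charge. N2 is bonded to C5, which carries the second methyl group and is double-bonded to N7, and N7 carries the phenyl group. These five atoms form an open chain with C6 and N7 at its two ends. The ring of the drawn product has five atoms. Joining C6 to N7 closes it, so C6-N7 is the one bond that forms, and no bond breaks. What, then, separates the two chain ends at the saddle point, and what has become of the bonds between them?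

The calculation has C6-N7 measuring 2.48 Å at the transition state, then C6-N7 measuring 1.38 Å at the product end of the path. To follow the bonding, the bond orders are of Wiberg's kind, in the IAO basis and the charges are IAO charges, at B3LYP-D3(BJ)/def2-SVP. What has the new bond reached? The saddle point shows C6-N7 with a bond order of 0.17 at the transition state, and C6-N7 stands at 10% of its change in bond order. And the bonds along the chain? The same structure has C6-N3 with a bond order of 2.28, C5-N7 with a bond order of 1.63 and N2-C5 with a bond order of 1.20.

What happens to the charges at the two ends? The carbon end has C6 with a charge of 0.09 e at the reactant end of the path, beside C6 with a charge of 0.15 e at the transition state. The nitrogen end has N7 with a charge of -0.36 e at the reactant end of the path, beside N7 with a charge of -0.35 e at the transition state.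

Where does this place the structure on the path? The saddle point is early, and the path runs in one stage.

Now the energies. Unless something else is named, an energy here is an electronic energy at ωB97M-V/def2-TZVP on geometries from B3LYP-D3(BJ)/def2-SVP in the gas phase, and a barrier is counted from the reactant at its lowest located minimum. The climb comes out as a 3.9 kcal/mol barrier in electronic energy above the reactant at its lowest located minimum at ωB97M-V/def2-TZVP//B3LYP-D3(BJ)/def2-SVP in the gas phase. The step as a whole comes to a -59.3 kcal/mol reaction energy in electronic energy between the separate, relaxed molecules of the two sides at ωB97M-V/def2-TZVP//B3LYP-D3(BJ)/def2-SVP in the gas phase.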